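`CC(C)C[C@:1]1(C(F)(F)F)[CH2:9][C:2](=O)[O:8]1`

A trifluoromethyl group and an isobutyl group sit on C1, the quaternary ring carbon in the reaction `CC(C)C[C@:1]1(C(F)(F)F)[CH2:9][C:2](=O)[O:8]1>>CC(C)C[C:1](C(F)(F)F)=[O:8].O=[C:2]=[CH2:9]`. The step drawn here, read from left to right, is a [2+2] cycloreversion of a beta-lactone to a ketene and a carbonyl compound. The reactant `CC(C)C[C@:1]1(C(F)(F)F)[CH2:9][C:2](=O)[O:8]1` holds one four-membered ring, and its ring atoms run C1, C9, C2, O8 and back to C1. C1 is a stereocentre, and its four neighbours are the carbon of the trifluoromethyl group, the methylene carbon that starts the isobutyl chain, C9 and O8. C9 is a ring methylene carbon with two hydrogens and no further substituent, and it links C1 to C2. C2 is the carbonyl carbon of the lactone: it bears an exocyclic oxygen by a double bond and is joined to O8 by a single bond, so the ester group lies inside the ring. O8 is the ring oxygen of that ester group and has C1 as its other neighbour. Two ring bonds break, C9-C1 and O8-C2, and these two share no atom. The other two ring bonds stay in place: C9-C2 rises to a double bond, and C1-O8 rises to a double bond. The ring opens into two separate molecules. In the ketone `CC(C)C[C:1](=[O:8])C(F)(F)F`, C1 now bears a double bond to O8 beside the trifluoromethyl and isobutyl groups, and it is a stereocentre no longer. In the ketene `[CH2:9]=[C:2]=O`, C2 bears a double bond to C9 and its double bond to the exocyclic oxygen, and C9 is a terminal methylene end with its two hydrogens. Electronic energies in the gas phase, barriers from the reactant at its lowest located minimum; both levels on geometries from B3LYP-D3(BJ)/def2-SVP. This step's barrier reads 57.5 kcal/mol at M06-2X/def2-TZVP and 57.5 kcal/mol at ωB97M-V/def2-TZVP, a move by 0.0 kcal/mol. The class's own record, 161 steps computed alike: a median move of +0.7 kcal/mol, eight of ten from +0.1 kcal/mol to +1.6 kcal/mol: this step lies under the lower end of that span. The barrier at M06-2X/def2-TZVP with the class's median added came within 0.9 kcal/mol of the barrier at ωB97M-V/def2-TZVP in eight of ten or more of these steps: allow for as much on a next step of the class. For this step the sum is 58.2 kcal/mol and the barrier at ωB97M-V/def2-TZVP 57.5 kcal/mol: 0.7 kcal/mol apart, within the allowance.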